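Trace the reaction `CS[C:6](=[S:4])[O:7][c:8]1cccc(-c2ccncc2)c1>>CS[C:6]([S:4][c:8]1cccc(-c2ccncc2)c1)=[O:7]` from the reactant end of its path to the product end, and state where the transition state lies and how high it stands.

The bond to be made is C8-S4 and the bond to be broken is C8-O7. C8 is the carbon of the benzene ring that carries the oxygen in the reactant, and the same ring carbon carries the sulfur in the product. That benzene ring also bears a pyridine ring, in the position meta to C8, joined through the pyridine carbon para to the ring nitrogen. Both rings are drawn alike on the two sides of the arrow.

In the reactant, C6 has three neighbours: the sulfur of the methylthio group, S4 through a double bond, and O7 through a single bond. In the product, C6 still holds the methylthio group, while O7 is the doubly bonded atom and S4 the singly bonded one. So O7-C6 rises to a double bond and C6-S4 drops to a single bond. O7 and S4 are both joined to C6, so the aryl group passes between two atoms on the same carbon. Neither side carries a formal charge, and no hydrogen atom changes its partner.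

As drawn, from left to right, this step is a 1,3 shift of an aryl group from oxygen to sulfur in O-aryl thiono compounds.

What the drawings leave open is the place and the energy of the transition state. For the energies below, the setting, unless another is named: electronic energy, B3LYP-D3(BJ)/def2-SVP, the gas phase, with a barrier measured from the minimum at the reactant end of the path. For the bonds, bond orders are Wiberg bond orders in the IAO basis. The path runs in one stage.

Where does the transition state lie? The transition state comes at 48% of the stretch of the path in which the bonds change.

How much of their change in bond order have the forming and breaking bonds made at the transition state? At the transition state the two forming and breaking bonds stand, on average, at 53% of their change in bond order; under 40% counts as early and over 60% as late, so it is central; the per cent of the stretch measures something else, the place on the way.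

How high does the path climb? The climb comes out as a 40.3 kcal/mol barrier above the minimum at the reactant end of the path, in electronic energy at B3LYP-D3(BJ)/def2-SVP in the gas phase. Beside it stands a 41.4 kcal/mol barrier above the minimum at the reactant end of the path, in electronic energy at ωB97M-V/def2-TZVP//B3LYP-D3(BJ)/def2-SVP in the gas phase.

Around C8, the atoms to look at are S4 and O7. At 50% of the stretch of the path in which the bonds change, the electronic energy at B3LYP-D3(BJ)/def2-SVP in the gas phase is 40.3 kcal/mol above the minimum at the reactant end of the path, with C8-S4 at 2.30 Å (bond order 0.54), C8-O7 at 1.88 Å (0.40).

Then look again at C8-O7 and C8-S4. At 100% of that stretch the energy is 11.3 kcal/mol, with C8-S4 at 1.97 Å (bond order 0.94), C8-O7 at 2.30 Å (0.03).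

From the point at 100% of that stretch the energy has 24.2 kcal/mol yet to fall to the minimum at the product end of the path. The calculation finds a reaction energy that comes to -12.9 kcal/mol between the minima at the two ends of the path, in electronic energy at B3LYP-D3(BJ)/def2-SVP in the gas phase.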